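What sits at the reacting atoms? The step is drawn as `O=C1CC[N+:8](=[CH2:5])[N-:1]1.C[C:7]#[C:9]c1cccc(F)c1>>C[C:7]1=[C:9](c2cccc(F)c2)[N:1]2C(=O)CC[N:8]2[CH2:5]1`. N1 carries a formal negative charge and is bonded to a carbonyl carbon and to N8. N8 carries a formal positive charge and holds the methylene carbon C5 by a double bond. In the alkyne, C7 bears a methyl group and C9 bears a fluorophenyl ring, whose fluorine stands meta to the link with C9.

The step drawn here, read from left to right, is a 1,3-dipolar cycloaddition of an azomethine imine to an alkyne.

What is each molecule? The azomethine imine `C=[N+]1CCC(=O)[N-]1` is a five-membered ring of two adjacent nitrogens, one carbonyl carbon and two methylene carbons, with one further methylene outside the ring. The alkyne `CC#Cc1cccc(F)c1` has its triple bond between a methyl group and an aromatic ring. The product `CC1=C(c2cccc(F)c2)N2C(=O)CCN2C1` is a bicycle of two five-membered rings that share the nitrogen-nitrogen bond.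

Which bonds are new on the product side? Two bonds form, C5-C7 and N1-C9, and they close the second ring.

Which bonds are gone, and which keep a lower multiplicity? The drawing has no bond that breaks. C5-N8 drops to a single bond. C7-C9, a triple bond in the alkyne, is a double bond in the product.

What surrounds the four carbon and nitrogen termini in the product? C5 is a methylene carbon between N8 and C7. C7 keeps company with its methyl group, and C9 with the fluorophenyl ring and N1. Both nitrogens are drawn with three single bonds and carry no formal charge.

Each reaction energy is taken between the separate, relaxed molecules of the two sides; all energies are electronic energies in the gas phase; one set of geometries, optimised at B3LYP-D3(BJ)/def2-SVP, serves both levels.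

From B3LYP/def2-SVP to B3LYP-D3(BJ)/def2-SVP this step's reaction energy goes from -47.0 kcal/mol to -57.1 kcal/mol; that is a shift of -10.1 kcal/mol.

For this class (448 counted steps), shifts run from -9.6 kcal/mol to -6.9 kcal/mol in eight cases of ten, with a median of -8.1 kcal/mol; this step, one of those counted, lies under that span.

For a further step in this class, take 8.1 kcal/mol off the value at B3LYP/def2-SVP, and the result estimates that step's reaction energy at B3LYP-D3(BJ)/def2-SVP; 1.5 kcal/mol is the margin, that span's farthest reach from its median; what the margin covers is the shift's spread among the counted steps, not the error of either level.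

Applied to this step, the rule turns -47.0 kcal/mol into -55.1 kcal/mol (less 8.1 kcal/mol); at B3LYP-D3(BJ)/def2-SVP the calculation gives -57.1 kcal/mol; the difference, 2.0 kcal/mol, is outside the margin; the rule aside, 10.1 kcal/mol separates the value at B3LYP/def2-SVP from the value at B3LYP-D3(BJ)/def2-SVP.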